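`C[CH:6]([CH:3]=O)/[C:8](N)=[CH:7]/O`

Two bonds have to be made, C6-C7 and C8-C3, and one has to go, C6-C3. That is the whole σ-bond bookkeeping for `C[CH:6]([CH:3]=O)/[C:8](N)=[CH:7]/O>>C[CH:6]1[CH:7](O)[C:8]1(N)[CH:3]=O`. In the starting material `C[CH:6]([CH:3]=O)/[C:8](N)=[CH:7]/O` the formyl carbon C3 hangs on C6, the carbon that also carries the methyl group. Next door is C8, which bears the amino group and is drawn with a double bond to C7, the carbon with the hydroxyl group. In the product `C[CH:6]1[CH:7](O)[C:8]1(N)[CH:3]=O` the formyl group stands on C8, and C6, C7 and C8 make up a three-membered ring as drawn. C8-C7 drops to a single bond. So the aldehyde group shifts from one carbon to its neighbour, and the carbon it leaves picks up the far end of the old double bond.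

At the saddle point the reacting atoms C3, C6, C7 and C8 form a ring of four atoms. All structures along this step, the saddle point and the minima on either side of it, were optimised at one level; the other two levels are single points on those structures.

What does a chemist want to know here? How high is the climb for moving a formyl group and closing a small ring in the same step? What does the product cost against the open-chain starting material? And how far do the answers depend on the level that is asked?

A word on conventions: the level is B3LYP-D3(BJ)/def2-SVP in the gas phase and the energies are given in electronic energy, unless something else is named; a barrier is counted from the minimum at the reactant end of the path. For the climb itself the calculation finds a 62.7 kcal/mol barrier in electronic energy above the minimum at the reactant end of the path at B3LYP-D3(BJ)/def2-SVP in the gas phase. The product end of the path comes with a reaction energy of 12.9 kcal/mol in electronic energy between the minima at the two ends of the path at B3LYP-D3(BJ)/def2-SVP in the gas phase.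

Now the second level, on the same set of structures. It returns a 63.3 kcal/mol barrier in electronic energy above the minimum at the reactant end of the path at M06-2X/def2-TZVP//B3LYP-D3(BJ)/def2-SVP in the gas phase. Against the geometry's own level, going from B3LYP-D3(BJ)/def2-SVP to M06-2X/def2-TZVP//B3LYP-D3(BJ)/def2-SVP, in electronic energy in the gas phase, moves the barrier, counted from the minimum at the reactant end of the path, by 0.5 kcal/mol, which counts as about the same. For the ring product this level has a reaction energy of 11.4 kcal/mol in electronic energy between the minima at the two ends of the path at M06-2X/def2-TZVP//B3LYP-D3(BJ)/def2-SVP in the gas phase.

Then the third level. Here the climb comes out as a 63.7 kcal/mol barrier in electronic energy above the minimum at the reactant end of the path at ωB97M-V/def2-TZVP//B3LYP-D3(BJ)/def2-SVP in the gas phase. The product side is a reaction energy of 12.2 kcal/mol in electronic energy between the minima at the two ends of the path at ωB97M-V/def2-TZVP//B3LYP-D3(BJ)/def2-SVP in the gas phase. As for the shift, going from B3LYP-D3(BJ)/def2-SVP to ωB97M-V/def2-TZVP//B3LYP-D3(BJ)/def2-SVP, in electronic energy in the gas phase, moves the barrier, counted from the minimum at the reactant end of the path, by 1.0 kcal/mol, which counts as about the same.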